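The 2-chlorophenyl member: `Clc1ccccc1/[N:7]=[CH:6]/[C:8]1=[C:1]([CH3:5])CCC1>>Clc1ccccc1[NH:7]/[CH:6]=[C:8]1/CCC[C:1]1=[CH2:5]`. The cyclobutyl member: `C1CC(/[N:7]=[CH:6]/[C:8]2=[C:1]([CH3:5])CCC2)C1>>C1CC([NH:7]/[CH:6]=[C:8]2/CCC[C:1]2=[CH2:5])C1`. Each of the two reactions drawn here, read from left to right, is a [1,5] sigmatropic shift of hydrogen from a methyl group, cis to the imine carbon and facing the lone pair of nitrogen, to the nitrogen of a 1-azadiene, giving a dienamine.

The single change between the two structures is the group on N7. In the 2-chlorophenyl member that group is a benzene ring with chlorine on the carbon next to the point of attachment; in the cyclobutyl member it is a saturated four-membered ring, attached through one of its carbons. Everything else is the same in both. Each reactant has a five-membered carbon ring with one double bond in it. That ring double bond is C1-C8. C1 carries the methyl carbon C5, and C8 carries the imine carbon C6, which is double-bonded to N7. Note to self: the chain to keep in view runs H5, C5, C1, C8, C6, N7.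

Reading off the drawing, for both members: H5-N7 forms and H5-C5 breaks, with H5 one of the three methyl hydrogens on C5. C5-C1 rises to a double bond, C8-C6 rises to a double bond, C1-C8 drops to a single bond and C6-N7 drops to a single bond. The changed group is attached directly to N7, an atom that gains a bond in the reaction; its own atoms keep all their bonds as drawn. The products keep the group on N7, now an N-H nitrogen joined by a single bond to C6. Their ring carries two exocyclic double bonds, one at C8 to C6 and one at C1 to C5, a methylene end.

Which barrier is the lower is said only for gaps over 1.0 kcal/mol; all barriers here are electronic energies in the gas phase; the zero of both barriers is the reactant at its lowest located minimum; no structure is optimised anew for either level: the geometries are those of B3LYP-D3(BJ)/def2-SVP. The 2-chlorophenyl member's barrier stands at 27.3 kcal/mol and the cyclobutyl member's at 29.4 kcal/mol at B3LYP-D3(BJ)/def2-SVP; the gap is 2.1 kcal/mol, and the lower barrier is the 2-chlorophenyl member's. The 2-chlorophenyl member comes to a barrier of 30.1 kcal/mol at B3LYP-D3(BJ)/def2-TZVP, the cyclobutyl member to one of 31.7 kcal/mol; the 2-chlorophenyl member's is the lower by 1.6 kcal/mol. Between B3LYP-D3(BJ)/def2-SVP and B3LYP-D3(BJ)/def2-TZVP the two barriers move by +2.8 kcal/mol (the 2-chlorophenyl member) and +2.3 kcal/mol (the cyclobutyl member); taken as the cyclobutyl member's barrier less the 2-chlorophenyl member's, the gap is +2.1 kcal/mol at B3LYP-D3(BJ)/def2-SVP and +1.6 kcal/mol at B3LYP-D3(BJ)/def2-TZVP, a move of 0.5 kcal/mol. With 163 pairs of 135 reactions of this class counted, a single barrier moves by a median of 1.7 kcal/mol, the gap of a pair by a median of 0.3 kcal/mol, signs left aside; eight of ten gaps stay within 0.8 kcal/mol; taken over the 91 pairs whose gap is called at B3LYP-D3(BJ)/def2-SVP: the same order at B3LYP-D3(BJ)/def2-TZVP in 82, the other order in none, too close to call in 9; this pair is one of those counted. If a further pair of this class is in question, the gap at B3LYP-D3(BJ)/def2-SVP stands for the gap at B3LYP-D3(BJ)/def2-TZVP, give or take 0.8 kcal/mol in eight cases of ten; a single barrier is another matter: its median move, 1.7 kcal/mol, is at least twice the gap's, 0.3 kcal/mol; what is counted is what the change of level does to a pair's gap, not the error of either level. This pair's gap moves by 0.5 kcal/mol, within the allowance of 0.8 kcal/mol; the order of the two holds, with the 2-chlorophenyl member the lower at B3LYP-D3(BJ)/def2-SVP as at B3LYP-D3(BJ)/def2-TZVP.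

How often such an estimate holds was counted on some computed cases of the class; for further cases it may hold less often.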